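`C[C@@:9]1(c2cccc([N+](=O)[O-])c2)[CH2:4][C:5](=O)[O:8]1`

Let us put the bonds on the board: C4-C5 has to break, C9-O8 has to break, C4-C9 rises to a double bond and O8-C5 rises to a double bond. The molecule we start from is `C[C@@:9]1(c2cccc([N+](=O)[O-])c2)[CH2:4][C:5](=O)[O:8]1`, a four-membered ring of C9, C4, C5 and O8. C5 also carries a carbonyl oxygen, and C9 carries a methyl group and a phenyl ring with a nitro group in the meta position. Two molecules come out of it. One is `[CH2:4]=[C:9](C)c1cccc([N+](=O)[O-])c1`, with C9 and C4 joined by the new double bond. The other is `O=[C:5]=[O:8]`, built from C5, O8 and the carbonyl oxygen.

So one ring opens at two places and gives two molecules. Two things are open for us this afternoon. How high is the saddle point between these two sides? And what number do we get for that same saddle point when we change the level and keep the structures?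

The saddle point and the minima on both sides were optimised at B3LYP-D3(BJ)/def2-SVP, in the gas phase, and each other level we look at is a single-point energy on those geometries. Energies are given in electronic energy at B3LYP-D3(BJ)/def2-SVP in the gas phase, unless something else is named, and a barrier is counted from the reactant at its lowest located minimum. For the climb to the saddle point, the calculation gives a barrier of 32.4 kcal/mol in electronic energy above the reactant at its lowest located minimum at B3LYP-D3(BJ)/def2-SVP in the gas phase. Between the two sides of the equation we find a reaction energy in electronic energy between the separate, relaxed molecules of the two sides at B3LYP-D3(BJ)/def2-SVP in the gas phase that comes to -9.2 kcal/mol.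

Let us write those two numbers at the top of the board and take the basis set next. What does the saddle point come to with the other basis set? Here we find a barrier of 31.9 kcal/mol in electronic energy above the reactant at its lowest located minimum at B3LYP-D3(BJ)/6-31G(d)//B3LYP-D3(BJ)/def2-SVP in the gas phase. Beside it on the board goes a reaction energy in electronic energy between the separate, relaxed molecules of the two sides at B3LYP-D3(BJ)/6-31G(d)//B3LYP-D3(BJ)/def2-SVP in the gas phase that comes to -7.5 kcal/mol. Going from B3LYP-D3(BJ)/def2-SVP to B3LYP-D3(BJ)/6-31G(d)//B3LYP-D3(BJ)/def2-SVP, in electronic energy in the gas phase, moves the barrier, counted from the reactant at its lowest located minimum, by 0.6 kcal/mol, which counts as about the same.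

Now we keep that basis set and change the functional. What does the saddle point come to there? The calculation returns a barrier of 33.0 kcal/mol in electronic energy above the reactant at its lowest located minimum at B3LYP/6-31G(d)//B3LYP-D3(BJ)/def2-SVP in the gas phase. For the whole reaction we write down a reaction energy in electronic energy between the separate, relaxed molecules of the two sides at B3LYP/6-31G(d)//B3LYP-D3(BJ)/def2-SVP in the gas phase that comes to -11.5 kcal/mol. Going from B3LYP-D3(BJ)/def2-SVP to B3LYP/6-31G(d)//B3LYP-D3(BJ)/def2-SVP, in electronic energy in the gas phase, moves the barrier, counted from the reactant at its lowest located minimum, by 0.5 kcal/mol, which counts as about the same.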